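Which bonds form and which break? `C=[C:11]=[C:2](N)/[N:12]=[CH:1]/N>>C=[CH:11]/[C:2](N)=[N:12]\[C-:1]=[NH2+]`. I take the first reaction atom by atom. The reactant is an open chain. At one end sits a methylene group. It is doubly bonded to C11. C11 is doubly bonded again, to C2. Two double bonds meet at one carbon, so this end is an allene. C11 carries nothing else at the start. C2 bears an amino group and is singly bonded to N12. N12 is doubly bonded to C1. C1 bears a second amino group and the hydrogen H1. I commit: H1 is the atom that moves. C1-H1 breaks. C11-H1 forms. One bond breaks, one bond forms, and both end at the same hydrogen. The chain between the two carbons runs C1, N12, C2, C11. I check what the skeleton does around the move. C2-C11 drops to a single bond. C2-N12 rises to a double bond. C1-N12 drops to a single bond. The methylene end keeps its double bond to C11. I note what is new at the end. C11 now carries a hydrogen, and the allene has become a vinyl group on C2. C1 has given up its hydrogen and is drawn with a negative formal charge. Its amino nitrogen is drawn doubly bonded to it, with a positive formal charge. The reactant is drawn free of formal charges; the product has two.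

Next drawing: `Cc1c(O)[o+][c-:10][n:8]1[CH:4]=O>>Cc1c(O)o[c:10]([CH:4]=O)[n:8]1`. The second reaction starts from a ring of five atoms. Going round: a carbon with a methyl group, a carbon with a hydroxyl group, an oxygen, then C10, then N8, which closes back to the methyl-bearing carbon. The ring oxygen is drawn with a positive formal charge. C10 is drawn with a negative one and carries no substituent. N8 carries a formyl group, bound through its carbon C4. I commit again: the formyl group is what moves. C4-N8 breaks. C10-C4 forms. C10 and N8 are direct neighbours in the ring. The group steps from one ring atom to the adjacent one. The hydrogen on C4 travels with its carbon. The carbonyl oxygen stays on C4 too. At the end the ring still has five atoms, the methyl and hydroxyl groups sit where they sat, and both formal charges are gone. N8 is left with its two ring neighbours. C10 holds the formyl group.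

Now I lay the drawings side by side. In each, one bond breaks and one forms, and one group changes its place within the same skeleton. In each, a carbon drawn with a negative formal charge appears on one side of the arrow. An open chain stands against a ring. The charges are drawn in the product in the first reaction and in the reactant in the second. Nitrogen alone is the heteroatom in the chain; the ring compound has nitrogen and oxygen. I also count bonds to hydrogen in the two reactants. The chain has two on the methylene, two on each amino group and one on C1, seven in all. The ring compound has three on the methyl, one on the hydroxyl and one on C4, five in all. On the atoms at the ends of the changing bonds, one or more of the bonds that form or break in the first reaction end at a hydrogen atom, in the second reaction none does; both start from one molecule and end as one.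

Each barrier is counted from the minimum at the reactant end of the path; all stand at ωB97M-V/def2-TZVP on geometries from B3LYP-D3(BJ)/def2-SVP in the gas phase. Temperature 298.15 K; zero-point and thermal terms from a frequency calculation at B3LYP-D3(BJ)/def2-SVP. The first reaction's barrier in kcal/mol: electronic energy 28.9; with zero-point energy 26.4; enthalpy 25.8; free energy (harmonic, 1 atm) 27.2; free energy (low modes after Grimme, 1 M) 27.1. The barrier of the second reaction, kind by kind, in kcal/mol: 32.3 (electronic energy), 31.2 (with zero-point energy), 30.9 (enthalpy), 31.5 (free energy, harmonic, 1 atm), 31.5 (free energy, low modes after Grimme, 1 M). Moving the standard state from 1 atm to 1 M leaves both free-energy barriers as they are: in each reaction one species goes in and one saddle point comes out. What is left of the last step once the standard state is set aside, -0.1 in the first reaction and 0.0 kcal/mol in the second, is the low modes' treatment after Grimme.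

For the hydrogen shift in the chain set against the formyl shift on the ring, the first reaction's barrier less the second's is -3.4 kcal/mol in electronic energy and -4.4 kcal/mol in free energy (low modes after Grimme, 1 M): the gap moves by no more than 1.0 kcal/mol. Taking the hydrogen shift and then the formyl shift, adding zero-point energy moves the first reaction's barrier by -2.5 and the second reaction's by -1.1 kcal/mol: the first reaction's step is the lower by 1.4 kcal/mol. Back to my count of bonds to hydrogen: the first reaction has seven modes above 2,500 cm-1 in the reactant and six at the saddle point; the second has five and five; in both the first count equals the number of bonds to hydrogen atoms. C1-H1 is the bond to hydrogen that breaks, and of the two zero-point steps the modes above 2,500 cm-1 give -4.3 in the first reaction and 0.0 kcal/mol in the second, 4.3 kcal/mol apart, the lower in the first reaction; all other modes together give +1.8 in the first and -1.1 kcal/mol in the second. With a hydrogen moving on one side and a formyl group on the other, the zero-point step is the lower where a hydrogen is among the atoms whose bonds form or break, as in 79 of 100 pairs of this kind. The modes above 2,500 cm-1 are the stretches of the bonds to hydrogen; in the first reaction the one such bond that breaks has no stretch of that kind at the saddle point: it has become the motion over the barrier, which carries no zero-point energy: so the first reaction's barrier with zero-point energy falls. Next I place the hydrogen shift from carbon to carbon among reactions of its own kind: -2.5 kcal/mol is the first reaction's zero-point step; the 830 reactions from one molecule, where a hydrogen goes from carbon to carbon, have a median of -3.7, with the first tenth at -5.2 and the last at -2.7 kcal/mol: it lies above the last. The formyl shift goes among its own kin, and the second reaction's zero-point step, -1.1 kcal/mol, lies between the first and the last tenth of the 5,257 reactions from one molecule with no hydrogen among the atoms whose bonds form or break: median -1.9, first and last tenth -3.3 and -0.8 kcal/mol.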